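The bonds at stake carry the atom labels of `C[CH:2]=[O:1].C[C:6](C)=[CH:5]N>>C[C@@H:2]1[O:1][C@H:5](N)[C:6]1(C)C`: C6-C2 and C5-O1 are the new bonds, while C6-C5 and C2-O1 each drop to a single bond. What changes in this step is this: a carbon-carbon bond forms, a carbon-oxygen bond forms, a carbon-carbon double bond becomes a single bond and a carbon-oxygen double bond becomes a single bond; the class of this step holds steps that start from two molecules, taken from a public data set and computed anew, that share one pattern of such changes with it. For the class it counts which bonds change and which of them share an atom, nothing else in the molecules; no member has more than 10 non-hydrogen atoms. The aldehyde `C[CH:2]=[O:1]` is acetaldehyde: its carbonyl carbon C2 bears a methyl group and a hydrogen, and O1 is the carbonyl oxygen, with no further substituent. The other molecule, `C[C:6](C)=[CH:5]N`, is an enamine with a primary amino group. C6, at one end of its double bond, bears two methyl groups; C5, at the other end, bears the amino group and a hydrogen. Neither molecule holds a ring, and no atom in the drawings carries a formal charge. At the saddle point the reacting atoms C2, O1, C5 and C6 form a ring of four atoms. The product, `C[C@@H:2]1[O:1][C@H:5](N)[C:6]1(C)C`, is an oxetane, a saturated four-membered ring running O1, C5, C6, C2. C5 now bears both O1 and the amino group, C2 bears O1 and its methyl group, and C6 is a quaternary carbon with two methyl groups. Both C2 and C5 are stereocentres in the drawing. Both barriers are electronic energies in the gas phase, counted from the separated molecules, on geometries from B3LYP-D3(BJ)/def2-SVP. The barrier of this step: 38.2 kcal/mol at B3LYP/def2-SVP; 31.3 kcal/mol at B3LYP-D3(BJ)/def2-SVP; the move, -6.9 kcal/mol. Among the 193 steps of its class computed alike the median move is -5.7 kcal/mol; between -7.1 kcal/mol and -4.8 kcal/mol lie eight of ten: this step lies inside that span. The barrier at B3LYP/def2-SVP with the class's median added came within 1.4 kcal/mol of the barrier at B3LYP-D3(BJ)/def2-SVP in eight of ten or more of these steps: allow for as much on a next step of the class. With nothing added this step's barriers at B3LYP/def2-SVP and at B3LYP-D3(BJ)/def2-SVP lie 6.9 kcal/mol apart; adding the median gives 32.5 kcal/mol and leaves 1.2 kcal/mol: within the allowance. This step is one of the 193 steps counted.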